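I begin with the drawing: `COC/[CH:1]=[CH:7]/[CH:8]=[CH2:3].CC(=O)OC[CH:4]=[O:5]>>COC[C@@H:1]1[CH:7]=[CH:8][CH2:3][O:5][C@@H:4]1COC(C)=O`. A methoxymethyl group sits on C1. An acetoxymethyl group sits on C4, the aldehyde carbon. O5 is the aldehyde oxygen. C3 is a bare methylene end. Now the connections. C1-C4 forms. C3-O5 forms. C4-O5 drops to a single bond. C1-C7 drops to a single bond. C8-C3 drops to a single bond. C7-C8 rises to a double bond. A ring of six atoms closes.

The step drawn here, read from left to right, is a hetero-Diels-Alder reaction of a diene with a heterodienophile.

The forecaster reasoned that a carbonyl is a poorer partner for a neutral diene because the orbital match is worse. It expected the barrier to stay high with no Lewis acid on the oxygen. It thought the acetoxy group would make the aldehyde somewhat more electrophilic. It thought the methoxymethyl group would nudge the diene toward the right polarity. It judged both effects modest. It expected a barrier notably above that of an all-carbon case. The forecaster reasoned that two pi bonds are traded for two sigma bonds. It argued that the strong carbonyl pi bond and the lost diene conjugation would reduce the payoff. It expected a clearly downhill step, though one less so than an all-carbon case.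

Now I need a number. The level is ωB97M-V/def2-TZVP//B3LYP-D3(BJ)/def2-SVP in the gas phase, the energies are given in electronic energy and a barrier is counted from the separated molecules, unless something else is named. The calculation gives a barrier of 22.9 kcal/mol above the separated molecules, in electronic energy at ωB97M-V/def2-TZVP//B3LYP-D3(BJ)/def2-SVP in the gas phase. On the climb itself, the blind forecast of 29.0 kcal/mol for the barrier in electronic energy above the separated molecules at ωB97M-V/def2-TZVP//B3LYP-D3(BJ)/def2-SVP in the gas phase turned out 6.1 kcal/mol too high.

I move the zero next. The same saddle point has a barrier of 27.0 kcal/mol above the complex of the two partners, in electronic energy at ωB97M-V/def2-TZVP//B3LYP-D3(BJ)/def2-SVP in the gas phase. Counted from the complex of the two partners the barrier in electronic energy at B3LYP-D3(BJ)/def2-SVP in the gas phase is 6.8 kcal/mol higher than counted from the separated molecules. The depth of the complex is no sharp number here: in a double-zeta basis close partners borrow each other's basis functions, and that lowers both the complex and the transition state by a few kcal/mol against the separated molecules.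

I keep the structures and change the level. Level after level on the same structures (the saddle point and the minima on both sides, from B3LYP-D3(BJ)/def2-SVP), the barrier in electronic energy above the separated molecules in the gas phase reads 16.4 kcal/mol at B3LYP-D3(BJ)/def2-SVP, 23.1 kcal/mol at M06-2X/def2-TZVP, 22.5 kcal/mol at ωB97X-D/6-311+G(d,p), 19.8 kcal/mol at ωB97X-D/def2-SVP and 22.9 kcal/mol at ωB97M-V/def2-TZVP. I take the shifts one at a time. First, going from B3LYP-D3(BJ)/def2-SVP to ωB97X-D/def2-SVP//B3LYP-D3(BJ)/def2-SVP, in electronic energy in the gas phase, raises the barrier, counted from the separated molecules, by 3.4 kcal/mol. Next, going from B3LYP-D3(BJ)/def2-SVP to ωB97X-D/6-311+G(d,p)//B3LYP-D3(BJ)/def2-SVP, in electronic energy in the gas phase, raises the barrier, counted from the separated molecules, by 6.1 kcal/mol. Then, going from B3LYP-D3(BJ)/def2-SVP to M06-2X/def2-TZVP//B3LYP-D3(BJ)/def2-SVP, in electronic energy in the gas phase, raises the barrier, counted from the separated molecules, by 6.7 kcal/mol.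

The medium comes last. The barrier, counted from the separated molecules, rises by 1.9 kcal/mol on the way from the gas phase into a conductor-like polarizable continuum model of toluene, at B3LYP-D3(BJ)/def2-SVP, in electronic energy, and the barrier, counted from the separated molecules, rises by 2.5 kcal/mol on the way from the gas phase into the SMD (solvation model based on density) continuum model of toluene, at B3LYP-D3(BJ)/def2-SVP, in electronic energy. The barrier, counted from the separated molecules, rises by 3.5 kcal/mol on the way from the gas phase into a conductor-like polarizable continuum model of acetonitrile, at B3LYP-D3(BJ)/def2-SVP, in electronic energy, and the barrier, counted from the separated molecules, rises by 4.0 kcal/mol on the way from the gas phase into the SMD (solvation model based on density) continuum model of acetonitrile, at B3LYP-D3(BJ)/def2-SVP, in electronic energy.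

I turn to where the step leads. The step has a reaction energy that comes to -26.8 kcal/mol between the separate, relaxed molecules of the two sides, in electronic energy at ωB97M-V/def2-TZVP//B3LYP-D3(BJ)/def2-SVP in the gas phase. The blind forecast of -19.0 kcal/mol for the reaction energy in electronic energy between the separate, relaxed molecules of the two sides at ωB97M-V/def2-TZVP//B3LYP-D3(BJ)/def2-SVP in the gas phase turned out 7.8 kcal/mol too high. The path shows a reaction energy that comes to -22.9 kcal/mol between the minima at the two ends of the path, in electronic energy at ωB97M-V/def2-TZVP//B3LYP-D3(BJ)/def2-SVP in the gas phase. It also shows a reaction energy that comes to -20.3 kcal/mol between the minima at the two ends of the path, in electronic energy at B3LYP-D3(BJ)/def2-SVP in the gas phase.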